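Before any energy is quoted, what do the drawn structures say? In `O=[C:1]1C(O)(O)O[CH2:6]1` the atom C1 is a carbonyl carbon inside a ring of four atoms. One of its ring neighbours is the methylene carbon C6, which is bonded to the ring oxygen. Its other ring neighbour is a carbon that carries two hydroxyl groups and is bonded to that same oxygen. The partner `[CH2:2]=[CH2:9]` is ethene, two methylene ends C2 and C9 with nothing else attached.

What has to change to reach `O=[C:1]1C(O)(O)O[CH2:6][CH2:2][CH2:9]1`? C6-C1 breaks. C6-C2 forms, and C9-C1 forms. C9-C2 drops to a single bond. The two carbons of ethene are thus set between C6 and C1, and the product as drawn is a ring of six atoms that keeps the carbonyl group, the two hydroxyl groups and the ring oxygen. At the saddle point the reacting atoms C1, C6, C2 and C9 form a ring of four atoms.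

What must be fixed before a barrier means anything? The convention comes before the number: energies are given in electronic energy at B3LYP-D3(BJ)/def2-SVP in the gas phase, unless something else is named, and a barrier is counted from the separated molecules. The geometries were optimised at B3LYP-D3(BJ)/def2-SVP, and every other level is a single point on them.

How high is this step, and does the answer depend on who is asked? For the insertion of ethene into the small ring, on the geometries optimised at B3LYP-D3(BJ)/def2-SVP, the saddle point's and those of the minima on both sides, the barrier in electronic energy above the separated molecules in the gas phase comes to 45.0 kcal/mol at B3LYP-D3(BJ)/def2-SVP, 50.9 kcal/mol at B3LYP/def2-SVP, 47.6 kcal/mol at M06-2X/def2-TZVP and 49.3 kcal/mol at ωB97M-V/def2-TZVP.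

By how much does each of the other levels differ from the geometry's own? Taking the nearest relative by name as the start, set against B3LYP-D3(BJ)/def2-SVP, B3LYP/def2-SVP//B3LYP-D3(BJ)/def2-SVP raises the barrier, counted from the separated molecules, by 5.9 kcal/mol, both in electronic energy in the gas phase. What of the next level, with its other basis set? There, set against B3LYP-D3(BJ)/def2-SVP, M06-2X/def2-TZVP//B3LYP-D3(BJ)/def2-SVP raises the barrier, counted from the separated molecules, by 2.6 kcal/mol, both in electronic energy in the gas phase. One level remains to be asked about this saddle point, and set against B3LYP-D3(BJ)/def2-SVP, ωB97M-V/def2-TZVP//B3LYP-D3(BJ)/def2-SVP raises the barrier, counted from the separated molecules, by 4.2 kcal/mol, both in electronic energy in the gas phase.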